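`C=C/[CH:4]=[N+:7](/C)[O-:3].NC(=O)[CH:9]=[CH2:6]>>C=C[C@H:4]1[N:7](C)[O:3][CH2:6][C@@H:9]1C(N)=O`

`C/[CH:4]=[N+:7](/C)[O-:3].NC(=O)[CH:9]=[CH2:6]>>C[C@@H:4]1[N:7](C)[O:3][CH2:6][C@H:9]1C(N)=O`

Taken from left to right as drawn, the one reaction is a 1,3-dipolar cycloaddition of a nitrone to an alkene and so is the other.

The alkene is the same in both: on the left-hand side of the vinyl member and of the methyl member, C9 is double-bonded to the methylene end C6, and C9 carries a carbamoyl group. Beside this alkene stands a nitrone, in which C4 is double-bonded to N7. N7 carries a methyl group and O3, with a formal positive charge on N7 and a formal negative charge on O3. The right-hand side of each reaction is one molecule with a ring of five atoms, running C4, N7, O3, C6, C9 and back to C4. Two bonds form, C4-C9 and O3-C6. C4-N7 drops to a single bond, and so does C9-C6. The formal charges on N7 and O3 are gone on the right-hand side. The one group that is changed is the substituent on C4: a vinyl group in the vinyl member, a methyl group in the methyl member. On the left-hand side this group sits on C4, the carbon of the double bond to N7. On the right-hand side it sits on the same atom, now a ring carbon bonded to N7 and C9, so in both reactions it stands directly on an atom whose bonds change.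

The reaction energies compared are electronic ones, for the gas phase; lower means further towards the negative; at 1.0 kcal/mol or less apart, two reaction energies are too close to call; structures are not part of the comparison: reactants and products are those optimised at B3LYP-D3(BJ)/def2-SVP for both levels; either member's reaction energy is a difference between the separate, relaxed molecules of the two sides: right-hand side less left-hand side. At B3LYP/def2-SVP the vinyl member shows a reaction energy of -16.0 kcal/mol, the methyl member one of -20.6 kcal/mol: a difference of 4.6 kcal/mol, and the methyl member lies lower. The vinyl member has a reaction energy of -24.2 kcal/mol at B3LYP-D3(BJ)/def2-SVP, the methyl member one of -28.1 kcal/mol; the methyl member's reaction energy is the lower of the two, by 3.9 kcal/mol. Subtracting the vinyl member's reaction energy from the methyl member's gives the energy of a formal exchange: the methyl member's reaction forwards, the vinyl member's backwards. From B3LYP/def2-SVP to B3LYP-D3(BJ)/def2-SVP, -8.2 kcal/mol is the shift of the vinyl member's reaction energy and -7.5 kcal/mol that of the methyl member's; the difference reads -4.6 kcal/mol at B3LYP/def2-SVP and -3.9 kcal/mol at B3LYP-D3(BJ)/def2-SVP and so changes by 0.7 kcal/mol. In this class, where 286 pairs of 353 reactions are counted, a reaction energy shifts by 6.9 kcal/mol in the median, a difference by 0.7 kcal/mol (sizes only); eight in ten differences change by 1.4 kcal/mol at most; ranking is possible at B3LYP/def2-SVP for 188 pairs: at B3LYP-D3(BJ)/def2-SVP the ranking comes out the same in 165, opposite in 2, too close to call in 21; this pair was itself counted. In the case of one more pair from this class, the difference at B3LYP-D3(BJ)/def2-SVP can be put equal to the one at B3LYP/def2-SVP, a rule that is off by 1.4 kcal/mol or less eight times out of ten; the ranking is kept in 165 of 188 ranked pairs; the 0.7 kcal/mol of a difference compares with 6.9 kcal/mol for a reaction energy on its own: at least double; the 1.4 kcal/mol reflects how the differences scatter, not how accurate either level is. Carried over unchanged, this pair's difference would be off by 0.7 kcal/mol, within the 1.4 kcal/mol allowed; the ranking is the same both times: the methyl member lies lower at B3LYP/def2-SVP and at B3LYP-D3(BJ)/def2-SVP.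

How often such an estimate holds was counted on some computed cases of the class; for further cases it may hold less often.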